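What can be read off the drawing, before any number is allowed in? The reaction of the methoxy member is `CO[C:5]([C:9](C)=[CH2:2])=[CH2:3].FC(F)[CH:1]=[O:6]>>CO[C:5]1=[C:9](C)[CH2:2][O:6][C@@H:1](C(F)F)[CH2:3]1`. The diene `[CH2:2]=[C:9](C)[C:5](=[CH2:3])OC` carries its methoxy group on C5 and a methyl group on C9, and the aldehyde `[O:6]=[CH:1]C(F)F` carries a difluoromethyl group on C1. The fluoro member is the same reaction of the diene `[CH2:2]=[C:9](C)[C:5](=[CH2:3])F` with the same aldehyde, with fluorine in place of the methoxy group on C5.

The one change sits on C5. C5 gains no new bond, but it is joined directly to C3, and C3 is the diene end that meets C1. The other diene end, C2, meets O6 and stands next to C9. Two bonds form, C3-C1 and C2-O6, and the product in both members is a six-membered ring holding O6.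

What would one expect from these structures alone? The forecaster reasoned that the difluoromethyl group would pull density from C1 and that the diene would donate into the carbonyl. It thought a methoxy group on C5 would push density onto C3 and raise the diene's frontier orbital energy. The forecaster expected fluorine on C5 to lower that orbital energy and to weaken the donation. The forecaster concluded that the methoxy member should have the lower barrier, and it guessed a figure for the gap.

Here the level is ωB97M-V/def2-TZVP//B3LYP-D3(BJ)/def2-SVP in the gas phase, energies are told in electronic energy and a barrier is measured from the separated molecules, save where something else is named. The blind forecast that the methoxy member would have the lower barrier holds: the barrier in electronic energy above the separated molecules at ωB97M-V/def2-TZVP//B3LYP-D3(BJ)/def2-SVP in the gas phase for the methoxy member, 15.8 kcal/mol, is lower than that for the fluoro member, 18.8 kcal/mol. As for the size of the gap, the blind forecast of 5.0 kcal/mol for the gap by which the methoxy member would lie below the other, both barriers taken in electronic energy above the separated molecules at ωB97M-V/def2-TZVP//B3LYP-D3(BJ)/def2-SVP in the gas phase, came out 2.0 kcal/mol too large, which counts as a hit. In the calculation, the barrier in electronic energy above the separated molecules at ωB97M-V/def2-TZVP//B3LYP-D3(BJ)/def2-SVP in the gas phase of the fluoro member lies 3.0 kcal/mol above that of the methoxy member. Does that gap hang on the method used for the energies? The barrier in electronic energy above the separated molecules at B3LYP-D3(BJ)/def2-SVP in the gas phase for the fluoro member, 11.9 kcal/mol, is higher than that for the methoxy member, 9.2 kcal/mol.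

Two barriers alone leave open what happens at the saddle point of each member. What has to be known there is how far each new bond has come, and what sits on the reacting atoms. Bond orders are Wiberg bond orders in the IAO basis and charges are IAO charges, at B3LYP-D3(BJ)/def2-SVP. The changed group stands on the neighbour of C3. The next bond to ask about is C3-C1. How far has it come? The share of its change in bond order that C3-C1 has made at the transition state of the methoxy member, 56%, is larger than that at the transition state of the fluoro member, 48%. And C2-O6, at the other end of the diene? The share of its change in bond order that C2-O6 has made at the transition state of the fluoro member, 31%, is larger than that at the transition state of the methoxy member, 22%. Within each member, which of the two has moved further? At the transition state of the methoxy member, C3-C1 is further along than C2-O6, and at the transition state of the fluoro member, C3-C1 is further along than C2-O6. Where on the path do these structures stand? The transition state is early in both members. Where does the step end? The reaction energy in electronic energy between the separate, relaxed molecules of the two sides at ωB97M-V/def2-TZVP//B3LYP-D3(BJ)/def2-SVP in the gas phase for the fluoro member, -34.1 kcal/mol, is lower than that for the methoxy member, -31.3 kcal/mol.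

That leaves the charges. Are the carbons of the new carbon-carbon bond any different? The two members are about the same in the charge on C3 and the charge on C1, all at the transition state. The other diene end has a charge of -0.16 e on C2 at the transition state of the methoxy member, beside a charge of -0.14 e on C2 at the transition state of the fluoro member. And the atom that C2 meets? The charge on O6 at the transition state of the fluoro member, -0.46 e, is more positive than that at the transition state of the methoxy member, -0.52 e. Does the barrier go along with the charge on O6 in this pair?

In this pair the lower barrier in electronic energy above the separated molecules at ωB97M-V/def2-TZVP//B3LYP-D3(BJ)/def2-SVP in the gas phase goes with the more negative charge on O6 at the transition state.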